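Three atoms of `CC[C:2]#[N+:7][O-:8]` take part in the ring closure: C2, which carries the ethyl group and is triply bonded to N7; N7, with a formal positive charge; and O8, with a formal negative charge. The alkene `[CH2:4]=[C:5](SC)C(=O)OC` offers the double bond C4-C5. C5 bears two groups, the methylthio group and the methyl ester group, while C4 is a bare methylene end. With labels, the two molecules are `CC[C:2]#[N+:7][O-:8]` and `COC(=O)[C:5](SC)=[CH2:4]`.

The two ends of one molecule can meet the two ends of the other in two ways. In the substituted carbon at oxygen path, C2-C4 and O8-C5 form, as in `CC[C:2]#[N+:7][O-:8].COC(=O)[C:5](SC)=[CH2:4]>>CC[C:2]1=[N:7][O:8][C@@:5](SC)(C(=O)OC)[CH2:4]1`, and the product is `CC[C:2]1=[N:7][O:8][C@@:5](SC)(C(=O)OC)[CH2:4]1`. In the substituted carbon at carbon path, C2-C5 and O8-C4 form, as in `CC[C:2]#[N+:7][O-:8].COC(=O)[C:5](SC)=[CH2:4]>>CC[C:2]1=[N:7][O:8][CH2:4][C@@:5]1(SC)C(=O)OC`, and the product is `CC[C:2]1=[N:7][O:8][CH2:4][C@@:5]1(SC)C(=O)OC`. Each product contains a five-membered ring built from C2, N7, O8, C4 and C5, and in each C4-C5 drops to a single bond and C2-N7 drops from a triple to a double bond. C5 keeps the methylthio and ester groups in both products; it is joined to O8 in the one and to C2 in the other.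

The forecaster reasoned that the ethyl group would make C2 the more demanding end of the molecule. It reasoned that C2 should go to the bare C4 and that the unsubstituted O8 should go to C5. The forecaster expected C2-C4 to run ahead of O8-C5. It thought that partial positive character would then develop on C5 and that the methylthio group would stabilise it by lone-pair donation. The forecaster pictured the rival approach of C2 to C5 as hemmed in by the sulfur and the carbonyl oxygen. The forecaster expected that the substituted carbon at oxygen path would have the lower barrier.

Barriers are counted from the separated molecules; unless something else is named they are given in electronic energy, in the gas phase, at ωB97M-V/def2-TZVP//B3LYP-D3(BJ)/def2-SVP. The blind forecast that the substituted carbon at oxygen path would have the lower barrier does not hold: the barrier in electronic energy above the separated molecules at ωB97M-V/def2-TZVP//B3LYP-D3(BJ)/def2-SVP in the gas phase on the substituted carbon at carbon path, 8.4 kcal/mol, and that on the substituted carbon at oxygen path, 8.4 kcal/mol, are about the same.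

What do the two transition states look like? The bond orders are of Wiberg's kind, in the IAO basis and the charges are IAO charges, at B3LYP-D3(BJ)/def2-SVP. In each, the reacting atoms form a ring of five atoms, and in both the ester carbonyl group is s-trans to the C4-C5 double bond. The optimised structures have 2.13 Å for C2-C4 and 2.59 Å for O8-C5 at the transition state of the substituted carbon at oxygen path. At the transition state of the substituted carbon at oxygen path, O8-C5 is less advanced than C2-C4. The rival geometry shows 2.25 Å for C2-C5 and 2.08 Å for O8-C4 at the transition state of the substituted carbon at carbon path. The transition state is early in both paths.

Now the barriers. The barrier in electronic energy above the separated molecules at ωB97M-V/def2-TZVP//B3LYP-D3(BJ)/def2-SVP in the gas phase of the substituted carbon at oxygen path and that of the substituted carbon at carbon path lie 0.0 kcal/mol apart, which counts as about the same. The substituted carbon at carbon path and the substituted carbon at oxygen path lie too close to name a winner.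

The atoms of the forming bonds carry charges that can be set side by side. At O8, the charge on O8 at the transition state of the substituted carbon at carbon path, -0.30 e, is more positive than that at the transition state of the substituted carbon at oxygen path, -0.34 e. The methylene carbon shows a charge of -0.28 e on C4 at the transition state of the substituted carbon at oxygen path and a charge of -0.19 e on C4 at the transition state of the substituted carbon at carbon path. On the product side, the reaction energy in electronic energy between the separate, relaxed molecules of the two sides at ωB97M-V/def2-TZVP//B3LYP-D3(BJ)/def2-SVP in the gas phase on the substituted carbon at carbon path, -47.1 kcal/mol, is higher than that on the substituted carbon at oxygen path, -49.4 kcal/mol. The same two transition states also have a second pair of barriers: the barrier in electronic energy above the separated molecules at B3LYP-D3(BJ)/def2-SVP in the gas phase on the substituted carbon at oxygen path, 1.9 kcal/mol, is lower than that on the substituted carbon at carbon path, 4.2 kcal/mol.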